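The bonds to make and break can be read off the labels of the drawn reaction: `[CH2:2]=[S+:6][O-:7].C[C:8]#[C:4]c1ncco1>>C[C:8]1=[C:4](c2ncco2)[O:7][S:6][CH2:2]1`. As drawn, from left to right, this step is a 1,3-dipolar cycloaddition of a sulfine (a thiocarbonyl oxide) to an alkyne. On the left stands the sulfine, a chain of three atoms. C2 is a methylene end, with two hydrogens and a double bond to S6. S6 carries the formal positive charge, and O7, joined to S6 by a single bond, carries the formal negative charge. Its partner is an internal alkyne, with C8 and C4 joined by the triple bond and no hydrogen on either carbon. C8 bears a methyl group. C4 bears an oxazole, a five-membered ring of three carbons, one nitrogen and one oxygen, attached through the carbon that lies between its nitrogen and its oxygen. The two ends of the sulfine chain are the atoms that have to meet the alkyne: the methylene carbon C2 pairs with C8, the carbon with the methyl group, and O7 pairs with C4, the carbon with the oxazole. The new bond C2-C8 forms, and the new bond O7-C4 forms. C2-S6 drops to a single bond, and C8-C4 drops to a double bond. At the saddle point the reacting atoms C2, S6, O7, C4 and C8 form a ring of five atoms. The product holds a new five-membered ring with sulfur and oxygen side by side. C2 is now a ring methylene between S6 and C8, C8 keeps its methyl group, C4 keeps its oxazole and now bears O7, and S6 and O7 carry no formal charge. Counted from the complex of the two partners: electronic energies, gas phase, geometries from B3LYP-D3(BJ)/def2-SVP throughout. -2.0 kcal/mol: by so much this step's barrier moves from B3LYP/def2-SVP, 20.7 kcal/mol, to B3LYP-D3(BJ)/def2-SVP, 18.7 kcal/mol. That move has a median of -2.6 kcal/mol in its class (42 steps computed alike) and runs from -4.0 kcal/mol to -1.8 kcal/mol in eight of ten: this step lies inside that span. For a next step of this class computed alike: add the class's median to the barrier at B3LYP/def2-SVP and allow for 1.4 kcal/mol: in eight of ten or more of these steps the sum lay that near the barrier at B3LYP-D3(BJ)/def2-SVP. This step's own sum, 18.1 kcal/mol, misses its barrier at B3LYP-D3(BJ)/def2-SVP by 0.6 kcal/mol: within the allowance; taken as it is, the barrier at B3LYP/def2-SVP misses that at B3LYP-D3(BJ)/def2-SVP by 2.0 kcal/mol; this step is itself among the 42 steps counted. With the geometries unchanged, a better level, ωB97M-V/def2-TZVP, gives this step a barrier of 27.7 kcal/mol.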